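`CO[C:9]1=[CH:5][C@H:2](c2ccccc2)[S:1](=O)(=O)[CH2:6]1`

C2-S1 and C6-S1 are the two bonds to break in the reaction as drawn, `CO[C:9]1=[CH:5][C@H:2](c2ccccc2)[S:1](=O)(=O)[CH2:6]1>>CO[C:9](/[CH:5]=[CH:2]/c1ccccc1)=[CH2:6].O=[S:1]=O`. The step drawn here, read from left to right, is a cheletropic loss of sulfur dioxide from a 3-sulfolene to a diene.

What is the starting molecule? The reactant, `CO[C:9]1=[CH:5][C@H:2](c2ccccc2)[S:1](=O)(=O)[CH2:6]1`, is a five-membered ring of one sulfur and four carbons. Going round the ring, the atoms run S1, C2, C5, C9, C6 and back to S1. S1 carries two oxygens, each drawn with a double bond, and it is tied into the ring through C2 and C6. The one double bond of the ring joins C5 and C9.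

What comes out of it? There are two products. One is `O=[S:1]=O`, which holds S1 with the two oxygens it carried in the ring. The other is the open chain `[CH2:6]=[C:9](/[CH:5]=[CH:2]/c1ccccc1)OC`, whose four chain carbons stand in the order C6, C9, C5, C2. The ring is gone, and the carbon skeleton stays in one piece.

What happens to the bonds among the carbons? No new connection appears between atoms that were apart in the reactant. C2-C5 rises to a double bond. C9-C6 rises to a double bond as well. C5-C9 drops to a single bond. The one double bond of the ring has thus given way to two double bonds on either side of C5-C9, and the chain is a diene. The double bond between C2 and C5 is drawn trans.

What do the reacting atoms carry? C2 bears a phenyl group and one hydrogen, and it is a stereocentre as drawn in the reactant. In the diene, C2 is a carbon of a double bond and the stereocentre is gone. C6 bears two hydrogens and stands as a methylene group in the ring, and it becomes a methylene end in the diene. The two carbons that part from S1 therefore differ: one has the phenyl group, the other has hydrogens alone. C9 bears a methoxy group, and it stands right beside C6. C5 bears one hydrogen, and it stands between C2 and C9.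

A bond's progress is the share made of its change in Wiberg bond order from end to end of the path; the energies, electronic, in the gas phase, at B3LYP-D3(BJ)/def2-SVP, count from the minimum at the reactant end of the path. This step's barrier is 12.9 kcal/mol and its reaction energy -7.2 kcal/mol. At the saddle point C2-S1 measures 2.40 Å (bond order 0.29) and C6-S1 measures 2.04 Å (bond order 0.53).

At the saddle point the two breaking bonds have come 45% of their way on the mean; its class, 408 steps computed alike, has a median of 54%, with eight of ten from 50% to 58%: this step lies under the lower end of that span. Cut in two at their median reaction energy, +1.1 kcal/mol, these steps stand so: the half with the lower reaction energies has its saddle points at a median of 54%, the other half at 55%: within a point of each other: in this class the two halves do not part; this step is of the half with the lower reaction energies. Its class beside two others computed alike, in the order of their median reaction energies; each gives that median and the median of how far the bonds have come at the saddle points: a 1,3-dipolar cycloaddition of a nitrile imine to an alkyne, 149 steps: -107.9 kcal/mol, 15%; a transfer of two hydrogens from formic acid to an imine, drawn as one step, 37 steps: -17.3 kcal/mol, 50%; this step's class, 408 steps: +1.1 kcal/mol, 54%. A next step of this step's class has 4 points to allow for around the class's median: eight of ten or more of its steps keep within that. With the geometries unchanged, a better level, ωB97M-V/def2-TZVP, gives this step a barrier of 25.5 kcal/mol and a reaction energy of +6.3 kcal/mol. In electronic energy the step is therefore uphill, not downhill. At ωB97M-V/def2-TZVP the median reaction energy for this step's class would be about +14 kcal/mol in place of +1.1 kcal/mol.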